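The forecaster thought first of a cycloaddition of the Diels-Alder kind on seeing the two structures. I follow that thought before I look at anything else. Let me fix the names: partner A is `Cl[c:7]1[cH:2][cH:3][cH:8]o1`, which bears C2, C3, C7 and C8, and partner B is `O=C/[CH:1]=[CH:5]/c1ccco1`, which bears C1 and C5. The whole step, with labels, is `Cl[c:7]1o[cH:8][cH:3][cH:2]1.O=C/[CH:1]=[CH:5]/c1ccco1>>O=C[C@H:1]1[C@@H:8]2O[C@@:7](Cl)([CH:2]=[CH:3]2)[C@@H:5]1c1ccco1`.

I read the drawing. C7 carries the chlorine. C8 sits on the other side of the ring oxygen. C5 carries the furyl ring. C1 carries the aldehyde group. C7-C5 forms. C8-C1 forms. The ring oxygen ends up as a bridge in the product. The reacting atoms form a ring of six at the transition state, and the path is endo, with the aldehyde's carbonyl group s-cis to the reacting double bond beside it.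

Now the forecaster's reasoning, step by step. The forecaster reasoned that the aldehyde would pull down the empty orbital of the enal. It thought that the chlorofuran would supply the electrons. The forecaster argued that a furan should be a reluctant diene, and it reasoned that the chlorine would pull electrons away from C7. The barrier should therefore come out as neither small nor prohibitive, in the forecaster's view. On the geometry, the forecaster reasoned that C7 and C5 both bear substituents and would approach each other with difficulty. It expected C8-C1 to be considerably the shorter of the two new bonds at the saddle point. The forecaster judged that both new bonds would still stand beyond their final lengths, so it expected a transition state in the middle of the path.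

I commit to that and turn to the calculation. Geometry comes before energy. I take the substituted pair of carbons. The optimised saddle point has C7-C5 at 2.08 Å at the transition state. For this bond, the forecast of 2.48 Å for C7-C5 came out 0.40 Å too long. Then the other pair. The same structure shows C8-C1 at 2.09 Å. The forecast of 2.14 Å for C8-C1 came out 0.05 Å too long, which counts as a hit. Side by side, C7-C5 at the transition state, 2.08 Å, and C8-C1, 2.09 Å, are about the same. For scale, I note the end of the path, which has C7-C5 at 1.59 Å at the product end of the path and C8-C1 at 1.59 Å.

How far have the bonds come? A word on conventions: the charges are IAO charges and the bond orders are of Wiberg's kind, in the IAO basis. In those terms, C7-C5 stands at 50% of its change in bond order at the transition state, and C8-C1 stands at 49% of its change in bond order. The calculation also says that along the path C7-C5 and C8-C1 change together. The vibration at the saddle point is a single imaginary frequency of 502i cm-1. As for where the saddle point sits on the path, the blind forecast that the transition state would be central holds: this is a central transition state.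

Which way do the electrons go? From here on I need energies. The convention: the level is B3LYP-D3(BJ)/def2-SVP in the gas phase and the energies are given in electronic energy, unless something else is named; a barrier is counted from the separated molecules. The orbital energies come in here: the gap from the HOMO of partner B to the LUMO of partner A, 6.3 eV, is larger than the gap from the HOMO of partner A to the LUMO of partner B, 4.0 eV. At the saddle point itself, partner A has given up 0.14 e of charge at the transition state.

Only the energy of the step is left. The product side comes with a reaction energy in electronic energy between the separate, relaxed molecules of the two sides at B3LYP-D3(BJ)/def2-SVP in the gas phase that comes to -2.2 kcal/mol. The climb to the saddle point is an 18.9 kcal/mol barrier in electronic energy above the separated molecules at B3LYP-D3(BJ)/def2-SVP in the gas phase. On that height, the blind forecast of 16.0 kcal/mol for the barrier in electronic energy above the separated molecules at B3LYP-D3(BJ)/def2-SVP in the gas phase came out 2.9 kcal/mol too low. B3LYP-D3(BJ)/def2-SVP puts this step's reaction energy too high: on the same geometries ωB97M-V/def2-TZVP gives -9.5 kcal/mol.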